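Exam question: what is "the barrier" of the step below, and which numbers belong to its one saddle point?

The step is drawn as `CC1(C)CC(=O)[N-:2][N+:6]1=[CH2:1].C[N:3]=[CH2:7]>>CC1(C)CC(=O)[N:2]2[N:6]1[CH2:1][N:3](C)[CH2:7]2`. On the left, C1 is a methylene end, double-bonded to the positively charged N6, and N6 also carries the ring carbon with two methyl groups. Its neighbour, the negatively charged N2, is bonded to the carbonyl carbon. The ring of this molecule has five atoms. In the partner, N3 bears a methyl group and is double-bonded to C7, a second methylene end.

C1-N3 forms and N2-C7 forms. C1-N6 drops to a single bond, and N3-C7 drops to a single bond. The product has two five-membered rings that share one bond. The step drawn here, read from left to right, is a 1,3-dipolar cycloaddition of an azomethine imine to an imine. The transition state has the exo shape.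

How high does this saddle point stand above the two separated molecules? And how far does that figure move from one kind of energy to the next?

Unless something else is named, an energy here is an electronic energy at ωB97M-V/def2-TZVP on geometries from B3LYP-D3(BJ)/def2-SVP in the gas phase and a barrier is counted from the separated molecules. The calculation assigns the step a barrier of 10.2 kcal/mol at ωB97M-V/def2-TZVP//B3LYP-D3(BJ)/def2-SVP in the gas phase, in electronic energy, above the separated molecules.

Next in line comes the zero-point term. With it, the step carries a barrier of 12.3 kcal/mol at ωB97M-V/def2-TZVP//B3LYP-D3(BJ)/def2-SVP in the gas phase, in electronic energy with zero-point energy, above the separated molecules. The thermal terms of enthalpy are the next stage, and there the same saddle point shows a barrier of 11.5 kcal/mol at ωB97M-V/def2-TZVP//B3LYP-D3(BJ)/def2-SVP in the gas phase, in enthalpy, above the separated molecules.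

What does free energy make of it? With harmonic vibrations, the step has a barrier of 25.1 kcal/mol at ωB97M-V/def2-TZVP//B3LYP-D3(BJ)/def2-SVP in the gas phase, in free energy (harmonic, 1 atm), above the separated molecules. Put as a shift, at B3LYP-D3(BJ)/def2-SVP in the gas phase, free energy (harmonic, 1 atm) in place of electronic energy raises the barrier, counted from the separated molecules, by 14.9 kcal/mol.

The low modes are the next choice. Under the other treatment of these modes, the step has a barrier of 25.2 kcal/mol at ωB97M-V/def2-TZVP//B3LYP-D3(BJ)/def2-SVP in the gas phase, in free energy (low modes after Grimme, 1 atm), above the separated molecules.

One choice remains. A standard state is the reference concentration to which a free energy is referred, and for dissolved molecules that reference is a fixed number of moles per litre. Taken at that reference, the harmonic treatment gives a barrier of 23.2 kcal/mol at ωB97M-V/def2-TZVP//B3LYP-D3(BJ)/def2-SVP in the gas phase, in free energy (harmonic, 1 M), above the separated molecules. The other treatment of the low modes gives, at the same reference, a barrier of 23.3 kcal/mol at ωB97M-V/def2-TZVP//B3LYP-D3(BJ)/def2-SVP in the gas phase, in free energy (low modes after Grimme, 1 M), above the separated molecules.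

Where does the step lead? The path shows a reaction energy of -25.0 kcal/mol at B3LYP-D3(BJ)/def2-SVP in the gas phase, in electronic energy, between the minima at the two ends of the path. The same path shows a reaction energy of -28.9 kcal/mol at ωB97M-V/def2-TZVP//B3LYP-D3(BJ)/def2-SVP in the gas phase, in electronic energy, between the minima at the two ends of the path.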